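Which bonds have to be made and broken in `C[c:7]1[n:4][n:3][cH:9][n:5][n:6]1.C[C:1]#[CH:8]>>C[C@:7]12[N:4]=[N:3][C@H:9]([N:5]=[N:6]1)[C:1](C)=[CH:8]2`, and what is each molecule?

Two bonds have to be made, C7-C8 and C9-C1, and no bond breaks outright. The step drawn here, read from left to right, is a Diels-Alder reaction of an azine with an alkyne. The azine is a six-membered ring of four nitrogens and two carbons, running C7, N4, N3, C9, N5, N6, with a methyl group on C7 and a hydrogen on C9. The alkyne is propyne: C1 and C8 share the triple bond, C1 carries a methyl group and C8 a hydrogen. The new bonds pair these ends crosswise, the methyl-bearing C7 with the hydrogen-bearing C8, and the hydrogen-bearing C9 with the methyl-bearing C1. The product is one bicyclic molecule in which C7 and C9 are the bridgeheads, linked by three bridges of two atoms each: N4 and N3, N6 and N5, C8 and C1. Within the azine's ring, C7-N6, C7-N4, N5-C9 and N3-C9 each drop to a single bond, while N6-N5 and N4-N3 each rise to a double bond. C8-C1 drops to a double bond.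

Reaction energies are differences between the separate, relaxed molecules of the two sides; the two levels differ in how the energy is computed, not in the structures: the geometries are those of B3LYP-D3(BJ)/def2-SVP; the energies are electronic, in the gas phase. For this step the calculation gives a reaction energy of -31.7 kcal/mol at B3LYP/def2-SVP and of -39.1 kcal/mol at B3LYP-D3(BJ)/def2-SVP; that is a shift of -7.4 kcal/mol. Over 182 counted steps of this class, the shift has its median at -8.8 kcal/mol; -11.0 kcal/mol to -6.9 kcal/mol holds eight of ten; this step, one of those counted, lies inside that span. As to a further step of the class, take 8.8 kcal/mol off the value at B3LYP/def2-SVP, and the result estimates that step's reaction energy at B3LYP-D3(BJ)/def2-SVP, give or take 2.2 kcal/mol, that span's farthest reach from its median; what the margin covers is the shift's spread among the counted steps, not the error of either level. For this step the rule yields -31.7 kcal/mol less 8.8 kcal/mol, that is -40.5 kcal/mol, against -39.1 kcal/mol at B3LYP-D3(BJ)/def2-SVP; the difference, 1.4 kcal/mol, is inside the margin; without the median shift the two values lie 7.4 kcal/mol apart.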